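Let us stand at the reactant end of the path, where you have two separate molecules and every bond is still as drawn. One partner is `C/[N+:8]([O-:1])=[CH:3]/c1ccccc1F`. Look at its three reacting atoms: O1 carries the formal negative charge, N8 the formal positive charge, and C3 is the carbon that bears the fluorophenyl ring. N8 also holds a methyl group. The other partner is `C1[CH:9]=[CH:2]1`, a ring of three carbons with its double bond between C9 and C2.

What has to happen? Compare with the product, `C[N:8]1[O:1][C@H:2]2C[C@H:9]2[C@H:3]1c1ccccc1F`. C3-C9 forms and O1-C2 forms. That closes a new ring of five atoms in the product, made of O1, N8, C3, C9 and C2, joined along one edge to the ring of three carbons, which stays. C3-N8 drops to a single bond, and C9-C2 drops to a single bond too. At the transition state the reacting atoms form a ring of five atoms, and the shape is exo.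

So you have two new bonds, one between carbons and one from oxygen to carbon. What is open? Where on the path does the transition state lie? How high is it? And do the two new bonds close one after the other, or as a pair?

Two conventions, then we walk. For everything that follows, the bond orders are of Wiberg's kind, in the IAO basis. And energies are given in electronic energy at B3LYP-D3(BJ)/def2-SVP in the gas phase, unless something else is named, and a barrier is counted from the complex of the two partners.

Start close to the reactant end and look at the two gaps that have to close. There, 2% into the stretch of the path in which the bonds change, the electronic energy at B3LYP-D3(BJ)/def2-SVP in the gas phase stands at 4.8 kcal/mol above the complex of the two partners; C3-C9 is 2.76 Å long (bond order 0.05), O1-C2 is 2.55 Å long (0.07).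

Now, where is the top? In the calculation, the transition state lies at 40% of the stretch of the path in which the bonds change. How high is that top? The path itself has a barrier of 11.0 kcal/mol in electronic energy above the complex of the two partners at B3LYP-D3(BJ)/def2-SVP in the gas phase. A second energy on the same geometry comes out as a barrier of 13.7 kcal/mol in electronic energy above the complex of the two partners at ωB97M-V/def2-TZVP//B3LYP-D3(BJ)/def2-SVP in the gas phase.

Walk on past the top and keep your eyes on the same two distances and on their bond orders. What do you find there? You find that 51% into the stretch of the path in which the bonds change, the electronic energy at B3LYP-D3(BJ)/def2-SVP in the gas phase stands at 9.2 kcal/mol above the complex of the two partners; C3-C9 is 2.19 Å long (bond order 0.43), O1-C2 is 2.02 Å long (0.44).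

That leaves the question of sequence. You have one bond between two carbons and one between oxygen and carbon, and you want to know how their changes are placed along the path. Followed from end to end, along the path O1-C2 and C3-C9 change together.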